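The structures as drawn already say which groups flank the reacting atoms. In the diene `C1CC1/[CH:6]=[CH:4]/[CH:2]=[CH2:3]` a cyclopropyl ring sits on C6, while the other terminus, C3, is an unsubstituted methylene end. In the partner `O=C[CH:9]=[CH2:5]` the aldehyde group is attached to C9, and C5 is again a plain methylene end. The product `O=C[C@@H:9]1[C@@H:6](C2CC2)[CH:4]=[CH:2][CH2:3][CH2:5]1` places the aldehyde-bearing C9 next to the cyclopropyl-bearing C6.

Two new bonds form, C3-C5 and C6-C9. Within the diene, C3-C2 and C4-C6 each drop to a single bond, and C2-C4 rises to a double bond. In the second partner, C5-C9 drops to a single bond. The cyclopropyl ring and the aldehyde group keep their connectivity throughout. At the saddle point the reacting atoms form a ring of six atoms; the diene is s-cis there, and the approach is the exo one.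

The saddle point and the minima on both sides of it were optimised at B3LYP-D3(BJ)/def2-SVP, and any other level enters as a single-point energy on those structures. Two questions are then open. How high is the barrier at the level that supplied the geometries? And how different is the number that each of the other levels returns for this one saddle point?

A convention is needed before any energy is quoted: energies are given in electronic energy at B3LYP-D3(BJ)/def2-SVP in the gas phase, unless something else is named, and a barrier is counted from the separated molecules. For the cycloaddition the calculation gives a barrier of 9.1 kcal/mol in electronic energy above the separated molecules at B3LYP-D3(BJ)/def2-SVP in the gas phase. The accompanying quantity for the whole step is a reaction energy in electronic energy between the separate, relaxed molecules of the two sides at B3LYP-D3(BJ)/def2-SVP in the gas phase that comes to -41.5 kcal/mol.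

The next level to consider yields a barrier of 15.5 kcal/mol in electronic energy above the separated molecules at M06-2X/def2-TZVP//B3LYP-D3(BJ)/def2-SVP in the gas phase. As for the size and direction of the difference, going from B3LYP-D3(BJ)/def2-SVP to M06-2X/def2-TZVP//B3LYP-D3(BJ)/def2-SVP, in electronic energy in the gas phase, raises the barrier, counted from the separated molecules, by 6.4 kcal/mol. The same single points provide a reaction energy in electronic energy between the separate, relaxed molecules of the two sides at M06-2X/def2-TZVP//B3LYP-D3(BJ)/def2-SVP in the gas phase that comes to -40.9 kcal/mol.

The remaining level assigns this saddle point a barrier of 14.8 kcal/mol in electronic energy above the separated molecules at ωB97X-D/6-311+G(d,p)//B3LYP-D3(BJ)/def2-SVP in the gas phase. Its single points on the two sides furnish a reaction energy in electronic energy between the separate, relaxed molecules of the two sides at ωB97X-D/6-311+G(d,p)//B3LYP-D3(BJ)/def2-SVP in the gas phase that comes to -44.1 kcal/mol. Set against the level of the geometries, going from B3LYP-D3(BJ)/def2-SVP to ωB97X-D/6-311+G(d,p)//B3LYP-D3(BJ)/def2-SVP, in electronic energy in the gas phase, raises the barrier, counted from the separated molecules, by 5.7 kcal/mol.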